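Which bonds form and which break in these two reactions? Take the first reaction: `C[OH:5].N/[N:8]=[N:11]\O>>C[O:5][N:8](N)[NH:11]O`. H5-N11 forms, O5-N8 forms, and O5-H5 breaks. N11-N8 drops to a single bond. That is the whole list of changes, and a chemist can read every item of it off the two sides of the arrow.

On the left stand two small molecules. One is methanol: a methyl group on O5, with H5 on the same oxygen. The other is a short chain of three nitrogens. An amino group stands at one end of the chain and is joined to N8; N8 is double-bonded to N11; N11 carries a hydroxyl group, and the chain ends there. Methanol's oxygen ends up on N8 and its hydrogen ends up on N11. In plain words, the oxygen-hydrogen bond of methanol adds across the nitrogen-nitrogen double bond, one atom to each end. Nothing leaves. Every atom on the left is still there on the right, now in one molecule.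

The product is a chain of three nitrogens joined by single bonds throughout. N8 now bears three neighbours: the methoxy group that used to be methanol, the amino group, and N11. N11 bears N8, its hydroxyl group and the former H5. A methoxy group on nitrogen and a hydrogen on N11 are what the product has that the starting materials lacked. The methyl group is a bystander and keeps its three carbon-hydrogen bonds. The amino group keeps its two nitrogen-hydrogen bonds, and the hydroxyl group on N11 keeps its oxygen-hydrogen bond. Four atoms carry all the change: O5, H5, N11 and N8. At the transition state these four form a ring of four atoms. Count the bonds to hydrogen on the left and you get four in methanol and three in the nitrogen chain, seven in all. The right side has seven too, with H5 on a different atom.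

Now the second reaction: `[C-:2]#[O+:9].CC(=O)[C:1](=O)[NH:12]O>>CC(=O)[C:1](=O)[C:2](=[O:9])[NH:12]O`. C2-C1 forms, N12-C2 forms, and N12-C1 breaks. C2-O9 drops to a double bond. One partner here is carbon monoxide, two atoms in all: C2 triple-bonded to O9, drawn with a minus charge on C2 and a plus charge on O9. The other partner is an open chain. An acetyl group, a methyl group on a carbonyl, is joined to C1. C1 bears a carbonyl oxygen of its own and is joined to N12. N12 bears one hydrogen and a hydroxyl group. The link from C1 to N12 is an amide link.

The carbon of carbon monoxide, C2, enters between C1 and N12. C1 gives up N12 and takes C2; N12 gives up C1 and takes C2. Both new bonds end on the same atom, C2, and O9 stays on C2 throughout. The product has C2 with three neighbours: C1, N12 and O9. Three carbonyl groups now stand in a row, where the open-chain partner had two, and the plus and minus charges of the drawing are gone. What is new at the end is the carbon-carbon link between the carbonyl groups at C1 and C2, and a fresh amide link from C2 to N12. The methyl group, the acetyl carbonyl, the oxygen on C1 and the hydroxyl group on N12 all stay as they are. Three of the four named atoms form a ring at the transition state, and a bond that changes lies outside it. The bonds to hydrogen on the left are five, three on the methyl group, one on N12 and one in the hydroxyl group, and carbon monoxide brings none. The same five stand on the right, each on its old atom.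

Now set the drawings beside each other. Both reactions start from two molecules and finish as one, and neither throws anything away. The tally also reads alike: two bonds form, one bond breaks, and one multiple bond drops by one order, nitrogen-nitrogen from double to single in the first reaction and carbon-oxygen from triple to double in the second reaction. No molecule on either side of either arrow contains a ring.

From there the two part ways. The bond that breaks in the first reaction is a bond to hydrogen; in the second reaction it is a carbon-nitrogen bond between heavy atoms. In the first reaction each atom of the nitrogen double bond takes one new bond and the nitrogen chain stays whole; in the second reaction one carbon takes both new bonds, and the open chain is cut and rejoined with an extra atom in it. The first reaction joins six heavy atoms, three of them nitrogen, and carries no formal charge. The second reaction joins nine heavy atoms, one of them nitrogen, and starts from a drawing with charges on it.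

Look at who moves in the two drawings: in the first reaction a hydrogen is among the atoms whose bonds form or break, in the second reaction none is; both start from two molecules and end as one; the two are paired because their electronic barriers lie within 5.0 kcal/mol, their heavy atoms within three, they share no molecule and are not of one class.

All barriers here stand at ωB97M-V/def2-TZVP on geometries from B3LYP-D3(BJ)/def2-SVP in the gas phase; each barrier is counted from the separated molecules. A frequency calculation at B3LYP-D3(BJ)/def2-SVP gives the zero-point and thermal terms; the temperature is 298.15 K. From electronic energy to free energy, the first reaction's barrier in kcal/mol reads 61.7 (electronic energy), 60.6 (zero-point energy added), 60.0 (enthalpy), 71.3 (free energy, harmonic, 1 atm), 69.6 (free energy, low modes after Grimme, 1 M). For the second reaction, in kcal/mol: 57.5 in electronic energy, 58.2 with zero-point energy, 57.0 as an enthalpy, 68.7 as a free energy (harmonic, 1 atm), 66.9 as a free energy (low modes after Grimme, 1 M).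

At 298.15 K a move of the standard state from 1 atm to 1 M takes 1.9 kcal/mol (RT ln 24.46) off both free-energy barriers: two molecules become one saddle point in each reaction. What is left of the last step once the standard state is set aside, +0.2 in the first reaction and +0.1 kcal/mol in the second, is the low modes' treatment after Grimme.

The first reaction's barrier is the higher in both: by 4.2 kcal/mol in electronic energy and by 2.7 kcal/mol in free energy (low modes after Grimme, 1 M), a gap narrower by 1.5 kcal/mol. Step by step, the first reaction's barrier less the second's changes by -1.8 with zero-point energy, by +0.6 on the way to enthalpy, by -0.4 on the way to free energy and by +0.1 kcal/mol in the last step: together -1.5 kcal/mol, from +4.2 kcal/mol in electronic energy to +2.7 kcal/mol in free energy (low modes after Grimme, 1 M); a plus raises the first reaction's barrier against the second's. The largest of the four parts is that of zero-point energy; among pairs of this kind (a hydrogen at the changing bonds in one reaction alone; both from two molecules to one) drawn as this one is, computed alike, in which one step leads at all, it is that step in 57 of every 100; the parts of zero-point energy and of the step to enthalpy have opposite signs. With zero-point energy the first reaction's barrier changes by -1.1 and the second reaction's by +0.7 kcal/mol: the lower step, by 1.8 kcal/mol, is the first reaction's.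

O5-H5, the bond that breaks, sits inside methanol, between its oxygen and the one hydrogen on that oxygen. The first reaction has seven modes above 2,500 cm-1 in the two separate molecules and six at the saddle point; the second has five and five; in both the first count equals the number of bonds to hydrogen atoms; the first reaction has one such mode fewer at its saddle point and one bond to hydrogen that breaks, O5-H5; the second reaction has none fewer and none that breaks. With the bonds to hydrogen on one side and everything else on the other, the modes above 2,500 cm-1 move the first reaction's barrier by -6.2 and the second's by -0.7 kcal/mol: the first reaction's part is the lower by 5.5 kcal/mol; all other modes together move the first's by +5.1 and the second's by +1.4 kcal/mol. Methanol passes on a hydrogen while carbon monoxide enters between carbon and nitrogen, and in this pair, as in 67 of 100 of its kind, the lower zero-point step is that of the reaction with a hydrogen among the atoms whose bonds form or break; here every pair of the kind is counted, whichever step leads, and only the two zero-point steps are compared. The modes above 2,500 cm-1 are the stretches of the bonds to hydrogen; in the first reaction the hydrogen whose bond breaks has no such stretch at the saddle point, and that stretch's zero-point energy comes off the barrier; the modes above 2,500 cm-1 put 5.5 kcal/mol between the two zero-point steps, and all other modes together take back 3.7 kcal/mol of it.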